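`C[C:2]1=[CH:9][CH2:4][C:11](c2ccc(C#N)cc2)=[CH:10][CH2:7]1`

Let us start with what the drawing gives us. The six-membered ring has two saturated carbons opposite each other, C4 and C7, and each carries a hydrogen that leaves: H4 on C4 and H7 on C7. C4 sits between C9 and C11, and C11 bears the cyanophenyl group. C7 sits between C10 and C2, and C2 bears the methyl group. So neither group stands on a reacting carbon; each stands next to one.

We write the step out in full: `C[C:2]1=[CH:9][CH2:4][C:11](c2ccc(C#N)cc2)=[CH:10][CH2:7]1>>C[c:2]1[cH:9][cH:4][c:11](-c2ccc(C#N)cc2)[cH:10][cH:7]1.[H][H]`.

As drawn, from left to right, this step is a loss of dihydrogen from a cyclohexa-1,4-diene to an arene.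

On the board, H4-C4 breaks, C7-H7 breaks and H4-H7 forms.

The forecaster reasoned that both hydrogens would leave in one cyclic arrangement. It reasoned that two carbon-hydrogen bonds, which it mistook for strong ones though they are doubly allylic and unusually weak, would have to be largely broken before the ring could draw on the stabilization of the arene. It thought the two ring groups would change that cost only mildly, since neither would sit on a reacting carbon. It expected the cyanophenyl group to nudge the barrier down slightly through conjugation as the new arene took shape. For the overall energy, the forecaster reasoned that forming the arene would release energy. It argued that trading two carbon-hydrogen bonds for one hydrogen-hydrogen bond would keep the electronic change small and negative. It expected the conjugation of the two rings and the cyano group to add some stabilization, leaving the reaction mildly downhill.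

Now we need energies, and for what comes, energies are given in electronic energy at ωB97M-V/def2-TZVP//B3LYP-D3(BJ)/def2-SVP in the gas phase, unless something else is named, and a barrier is counted from the reactant at its lowest located minimum.

How high is the saddle point? The calculation arrives at a barrier in electronic energy above the reactant at its lowest located minimum at ωB97M-V/def2-TZVP//B3LYP-D3(BJ)/def2-SVP in the gas phase that comes to 50.0 kcal/mol.

The blind forecast of 46.0 kcal/mol for the barrier in electronic energy above the reactant at its lowest located minimum at ωB97M-V/def2-TZVP//B3LYP-D3(BJ)/def2-SVP in the gas phase was 4.0 kcal/mol too low.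

Now we walk through the kinds of energy. Zero-point energy is the vibrational energy that a molecule keeps even at absolute zero. With that term included, we arrive at a barrier in electronic energy with zero-point energy above the reactant at its lowest located minimum at ωB97M-V/def2-TZVP//B3LYP-D3(BJ)/def2-SVP in the gas phase that comes to 45.4 kcal/mol. Enthalpy brings us to a barrier in enthalpy above the reactant at its lowest located minimum at ωB97M-V/def2-TZVP//B3LYP-D3(BJ)/def2-SVP in the gas phase that comes to 44.9 kcal/mol. Passing to free energy, we write down a barrier in free energy (harmonic, 1 atm) above the reactant at its lowest located minimum at ωB97M-V/def2-TZVP//B3LYP-D3(BJ)/def2-SVP in the gas phase that comes to 46.0 kcal/mol. The treatment of the low modes then brings a barrier in free energy (low modes after Grimme, 1 atm) above the reactant at its lowest located minimum at ωB97M-V/def2-TZVP//B3LYP-D3(BJ)/def2-SVP in the gas phase that comes to 45.8 kcal/mol. We close this run on the standard state, with a barrier in free energy (harmonic, 1 M) above the reactant at its lowest located minimum at ωB97M-V/def2-TZVP//B3LYP-D3(BJ)/def2-SVP in the gas phase that comes to 46.0 kcal/mol and a barrier in free energy (low modes after Grimme, 1 M) above the reactant at its lowest located minimum at ωB97M-V/def2-TZVP//B3LYP-D3(BJ)/def2-SVP in the gas phase that comes to 45.8 kcal/mol.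

Next we keep the geometries and change the level. The barrier in electronic energy above the reactant at its lowest located minimum in the gas phase, always with the saddle point and the minima on both sides as optimised at B3LYP-D3(BJ)/def2-SVP, comes to 46.4 kcal/mol at B3LYP-D3(BJ)/def2-SVP, 46.3 kcal/mol at PBE0-D3(BJ)/def2-TZVP, 51.6 kcal/mol at ωB97X-D/6-311+G(d,p), 51.6 kcal/mol at ωB97X-D/def2-TZVP and 50.0 kcal/mol at ωB97M-V/def2-TZVP.

Taking the shifts in turn, set against B3LYP-D3(BJ)/def2-SVP, PBE0-D3(BJ)/def2-TZVP//B3LYP-D3(BJ)/def2-SVP moves the barrier, counted from the reactant at its lowest located minimum, by 0.1 kcal/mol, which counts as about the same, both in electronic energy in the gas phase. Next, set against B3LYP-D3(BJ)/def2-SVP, ωB97X-D/6-311+G(d,p)//B3LYP-D3(BJ)/def2-SVP raises the barrier, counted from the reactant at its lowest located minimum, by 5.2 kcal/mol, both in electronic energy in the gas phase. Then, set against B3LYP-D3(BJ)/def2-SVP, ωB97X-D/def2-TZVP//B3LYP-D3(BJ)/def2-SVP raises the barrier, counted from the reactant at its lowest located minimum, by 5.2 kcal/mol, both in electronic energy in the gas phase.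

Where does the step lead? The path ends with a reaction energy in electronic energy between the minima at the two ends of the path at B3LYP-D3(BJ)/def2-SVP in the gas phase that comes to -1.5 kcal/mol. The step also shows a reaction energy in electronic energy between the minima at the two ends of the path at ωB97M-V/def2-TZVP//B3LYP-D3(BJ)/def2-SVP in the gas phase that comes to 0.7 kcal/mol. It closes on a reaction energy in electronic energy between the separate, relaxed molecules of the two sides at ωB97M-V/def2-TZVP//B3LYP-D3(BJ)/def2-SVP in the gas phase that comes to 2.1 kcal/mol.

The blind forecast of -4.0 kcal/mol for the reaction energy in electronic energy between the separate, relaxed molecules of the two sides at ωB97M-V/def2-TZVP//B3LYP-D3(BJ)/def2-SVP in the gas phase was 6.1 kcal/mol too low.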